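I start with what is drawn. The reactant `CO[C:2]1=[CH:9][CH2:1][O:7][S@:5](=O)[CH2:4]1` is a six-membered ring. C2 bears a methoxy group and is doubly bonded to C9. C9 is joined to the methylene C1, and C1 hangs on the ring oxygen O7. O7 is bonded to S5, which carries one further oxygen outside the ring. S5 is joined to the methylene C4, and C4 closes the ring back to C2.

Now the change. The products are `[CH2:1]=[CH:9][C:2](=[CH2:4])OC` and `O=[S:5]=[O:7]`. C4-S5 breaks. C1-O7 breaks. C4-C2 rises to a double bond, and C9-C1 rises to a double bond. C2-C9 drops to a single bond. O7-S5 rises to a double bond. I count two bonds that break. The reacting atoms form a ring of six at the transition state, and its shape is endo.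

How high should the climb be? The forecaster reasoned that both breaking bonds were weak, long and polarizable (a mistake for C1-O7, which is shorter and less polarizable than a carbon-carbon single bond), so that the barrier should stay below that of an all-carbon ring opening of the same kind. It thought that the methoxy group on C2 would conjugate with the forming diene and support positive character at C4 (probably a mistake, since this donor supports such character at C2 and C1 instead), so that the barrier should come down somewhat further. For the reaction energy, the forecaster argued that two sigma bonds would be traded for a carbon-carbon pi bond and a strong sulfur-oxygen pi bond, with conjugation won in the diene. It judged the ring to be a reasonably stable adduct, and it expected a mildly endothermic electronic energy.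

I need a convention before any energy: unless something else is named, an energy here is an electronic energy at ωB97M-V/def2-TZVP on geometries from B3LYP-D3(BJ)/def2-SVP in the gas phase, and a barrier is counted from the reactant at its lowest located minimum. With that fixed, the saddle point stands at a barrier of 21.4 kcal/mol in electronic energy above the reactant at its lowest located minimum at ωB97M-V/def2-TZVP//B3LYP-D3(BJ)/def2-SVP in the gas phase. On the height of this climb, the blind forecast of 19.0 kcal/mol for the barrier in electronic energy above the reactant at its lowest located minimum at ωB97M-V/def2-TZVP//B3LYP-D3(BJ)/def2-SVP in the gas phase was 2.4 kcal/mol too low. Between the two sides I find a reaction energy in electronic energy between the separate, relaxed molecules of the two sides at ωB97M-V/def2-TZVP//B3LYP-D3(BJ)/def2-SVP in the gas phase that comes to 8.7 kcal/mol. The blind forecast of 6.0 kcal/mol for the reaction energy in electronic energy between the separate, relaxed molecules of the two sides at ωB97M-V/def2-TZVP//B3LYP-D3(BJ)/def2-SVP in the gas phase was 2.7 kcal/mol too low.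

Next I keep the geometries and change the level. The barrier in electronic energy above the reactant at its lowest located minimum in the gas phase, always with the saddle point and the minima on both sides as optimised at B3LYP-D3(BJ)/def2-SVP, comes to 17.9 kcal/mol at B3LYP-D3(BJ)/def2-SVP, 18.4 kcal/mol at B3LYP/6-31G(d), 25.9 kcal/mol at M06-2X/6-31G(d) and 21.4 kcal/mol at ωB97M-V/def2-TZVP. Against the geometry's own level, in electronic energy in the gas phase, the change from B3LYP-D3(BJ)/def2-SVP to B3LYP/6-31G(d)//B3LYP-D3(BJ)/def2-SVP moves the barrier, counted from the reactant at its lowest located minimum, by 0.5 kcal/mol, which counts as about the same. For the next functional, in electronic energy in the gas phase, the change from B3LYP-D3(BJ)/def2-SVP to M06-2X/6-31G(d)//B3LYP-D3(BJ)/def2-SVP raises the barrier, counted from the reactant at its lowest located minimum, by 8.0 kcal/mol.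

The medium comes at the end. Going from the gas phase to a conductor-like polarizable continuum model of toluene at B3LYP-D3(BJ)/def2-SVP, in electronic energy, moves the barrier, counted from the reactant at its lowest located minimum, by 0.8 kcal/mol, which counts as about the same. Going from the gas phase to the SMD (solvation model based on density) continuum model of toluene at B3LYP-D3(BJ)/def2-SVP, in electronic energy, moves the barrier, counted from the reactant at its lowest located minimum, by 0.2 kcal/mol, which counts as about the same. Turning to acetonitrile, going from the gas phase to a conductor-like polarizable continuum model of acetonitrile at B3LYP-D3(BJ)/def2-SVP, in electronic energy, lowers the barrier, counted from the reactant at its lowest located minimum, by 1.6 kcal/mol. Going from the gas phase to the SMD (solvation model based on density) continuum model of acetonitrile at B3LYP-D3(BJ)/def2-SVP, in electronic energy, lowers the barrier, counted from the reactant at its lowest located minimum, by 1.3 kcal/mol.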